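In `C/[CH:4]=[CH:3]/CC#N` the double bond joins C4 and C3: C4 carries a methyl group, and C3 carries a methylene group that bears the cyano group. In `C[C:8](=[O:1])[O:7][OH:5]` O5 carries H5 and is bonded to O7; O7 is bonded to C8, which also carries a methyl group and the doubly bonded O1. The whole change is drawn as `C/[CH:4]=[CH:3]/CC#N.C[C:8](=[O:1])[O:7][OH:5]>>C[C@H:4]1[C@H:3](CC#N)[O:5]1.C[C:8]([OH:1])=[O:7]`. The step drawn here, read from left to right, is an epoxidation of an alkene by a peracid (the Prilezhaev reaction). Read from the drawing, C4-O5 and C3-O5 form and close a ring on O5, while O5-O7 and O5-H5 break and H5-O1 forms. C4-C3 drops to a single bond, C8-O1 drops to a single bond, and O7-C8 rises to a double bond.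

One saddle point connects these two sets of structures. How high does it stand? In which kind of energy is that height told, and from which zero is it counted? How far apart do the answers lie?

To begin with a convention: here the level is ωB97M-V/def2-TZVP//B3LYP-D3(BJ)/def2-SVP in the gas phase, energies are told in electronic energy and a barrier is measured from the separated molecules, save where something else is named. For this saddle point the calculation finds a barrier that comes to 24.2 kcal/mol in electronic energy above the separated molecules at ωB97M-V/def2-TZVP//B3LYP-D3(BJ)/def2-SVP in the gas phase. Zero-point vibration comes in next, and the step has a barrier that comes to 23.8 kcal/mol in electronic energy with zero-point energy above the separated molecules at ωB97M-V/def2-TZVP//B3LYP-D3(BJ)/def2-SVP in the gas phase. The thermal terms of the next kind of energy give a barrier that comes to 23.9 kcal/mol in enthalpy above the separated molecules at ωB97M-V/def2-TZVP//B3LYP-D3(BJ)/def2-SVP in the gas phase. Moving on again, the step shows a barrier that comes to 34.3 kcal/mol in free energy (harmonic, 1 atm) above the separated molecules at ωB97M-V/def2-TZVP//B3LYP-D3(BJ)/def2-SVP in the gas phase. A different treatment of the vibrations brings a barrier that comes to 36.0 kcal/mol in free energy (low modes after Grimme, 1 atm) above the separated molecules at ωB97M-V/def2-TZVP//B3LYP-D3(BJ)/def2-SVP in the gas phase.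

One choice remains within the free energy. The standard state of a free energy for a dissolved species fixes the concentration to which that energy refers, in place of a fixed pressure of gas. With the harmonic treatment, this change of reference brings a barrier that comes to 32.4 kcal/mol in free energy (harmonic, 1 M) above the separated molecules at ωB97M-V/def2-TZVP//B3LYP-D3(BJ)/def2-SVP in the gas phase. The same change on the other treatment brings a barrier that comes to 34.1 kcal/mol in free energy (low modes after Grimme, 1 M) above the separated molecules at ωB97M-V/def2-TZVP//B3LYP-D3(BJ)/def2-SVP in the gas phase.

From where is the barrier counted? The separated molecules are one zero, and the complex that the two partners form is a second. That second zero yields a barrier that comes to 28.1 kcal/mol in electronic energy above the complex of the two partners at ωB97M-V/def2-TZVP//B3LYP-D3(BJ)/def2-SVP in the gas phase. It also carries a barrier that comes to 28.0 kcal/mol in free energy (low modes after Grimme, 1 M) above the complex of the two partners at ωB97M-V/def2-TZVP//B3LYP-D3(BJ)/def2-SVP in the gas phase. Counted from the complex of the two partners the barrier in electronic energy at B3LYP-D3(BJ)/def2-SVP in the gas phase is 6.2 kcal/mol higher than counted from the separated molecules. One caution: in a basis of this size each partner borrows the other's basis functions once the two are close, which lowers the complex and the transition state by a few kcal/mol against the separated molecules (basis-set superposition).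

Where does the step lead? The step has a reaction energy that comes to -57.2 kcal/mol in electronic energy between the minima at the two ends of the path at ωB97M-V/def2-TZVP//B3LYP-D3(BJ)/def2-SVP in the gas phase. It also shows a reaction energy that comes to -57.2 kcal/mol in electronic energy between the minima at the two ends of the path at B3LYP-D3(BJ)/def2-SVP in the gas phase.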